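In the reactant `C[C:3]1=[C-:8]C[C:6](C)=[NH+:2]1` five atoms make up a ring. N2 carries a hydrogen and a formal positive charge, and it is bonded to two ring carbons, C3 and C6, each of which bears a methyl group. C3 is drawn with a double bond to C8, the carbon that holds the formal negative charge, and a methylene group links C8 to C6. The product `[H]/[N:2]=[C:6](\C)C[C:8]#[C:3]C` is an open chain with an imine at one end and an alkyne at the other.

Comparing the two drawings, N2-C3 breaks, and this opens the ring. C8-C3, drawn double in the ring, is drawn triple in the chain. C6-N2 is drawn double on both sides. What remains open is how long N2-C3 has become at the saddle point, how far its bond order has changed there, what the two neighbouring bonds show, and where the electrons of the breaking bond go.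

The geometry starts with an N2-C3 distance of 1.46 Å at the reactant end of the path, and the calculation then gives an N2-C3 distance of 1.78 Å at the transition state. For what comes next, charges are IAO charges and bond orders are Wiberg bond orders in the IAO basis, at B3LYP-D3(BJ)/def2-SVP. The calculation gives a bond order of 0.55 for N2-C3 at the transition state, and N2-C3 has made 44% of its change in bond order. Beside it stand a bond order of 2.17 for C8-C3 and a bond order of 1.80 for C6-N2. On the path as a whole, the path has a single stage, and the transition state is central.

Which end of the breaking bond takes up charge? For nitrogen the calculation gives a charge of -0.15 e on N2 at the reactant end of the path and a charge of -0.27 e on N2 at the transition state. For carbon it gives a charge of -0.01 e on C3 at the reactant end of the path and a charge of 0.02 e on C3 at the transition state.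

How high is the climb, and where does the step end? As to the energies, barriers are counted from the minimum at the reactant end of the path; unless something else is named they are given in electronic energy, in the gas phase, at M06-2X/def2-TZVP//B3LYP-D3(BJ)/def2-SVP. The calculation gives a 4.7 kcal/mol barrier in electronic energy above the minimum at the reactant end of the path at M06-2X/def2-TZVP//B3LYP-D3(BJ)/def2-SVP in the gas phase. For the ring opening it gives a reaction energy in electronic energy between the minima at the two ends of the path at M06-2X/def2-TZVP//B3LYP-D3(BJ)/def2-SVP in the gas phase that comes to -29.9 kcal/mol.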